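Which bonds have to be made and broken? The labels of `c1ccc(C[C:7](=[CH2:6])/[CH:9]=[CH:10]\[CH:5]=[CH:1]/[CH3:8])cc1>>c1ccc(C/[C:7]([CH3:6])=[CH:9]/[CH:10]=[CH:5]\[CH:1]=[CH2:8])cc1` name them: H8-C6 forms and H8-C8 breaks.

As drawn, from left to right, this step is a [1,7]-sigmatropic hydrogen shift.

What is the molecule that carries H8 on C8? It is an open-chain hydrocarbon, `[CH2:6]=[C:7](/[CH:9]=[CH:10]\[CH:5]=[CH:1]/[CH3:8])Cc1ccccc1`, a conjugated triene. Its chain of seven carbon atoms runs C6, C7, C9, C10, C5, C1, C8. C7-C6, C10-C9 and C1-C5 are its three double bonds, and C9-C7 and C5-C10 are the single bonds between them. C8 stands at one end as a methyl group, with H8 as one of its three hydrogens. C6 stands at the other end as a methylene group.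

Which groups sit on or next to the reacting atoms? C8 bears hydrogens and its bond to C1. C6 bears two hydrogens and its bond to C7. The one substituent on the chain sits on C7, next to C6: a benzyl group, a methylene carbon joined to a phenyl ring. C9, C10, C5 and C1 each carry one hydrogen, so C1, the neighbour of C8, is unsubstituted.

What happens to the double bonds? With the former H8 on C6, C7-C6 drops to a single bond and C6 is a methyl group on C7. C9-C7 rises to a double bond. C10-C9 drops to a single bond. C5-C10 rises to a double bond. C1-C5 drops to a single bond. C8-C1 rises to a double bond, and C8 is a methylene end.

What molecule does that give? It is `[CH2:8]=[CH:1]/[CH:5]=[CH:10]\[CH:9]=[C:7](/[CH3:6])Cc1ccccc1`, again a conjugated triene, with its double bonds at C9-C7, C5-C10 and C8-C1. The benzyl group stays on C7, which now also carries the methyl group of C6.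

How are the double bonds drawn along the chain? In the reactant, C10-C9 and C1-C5 are both drawn cis. In the product, C5-C10 is drawn cis.

Does the carbon skeleton change? It stays as it was: the step breaks no carbon-carbon bond and forms none.

Energies are electronic, at B3LYP-D3(BJ)/def2-SVP in the gas phase, counted from the minimum at the reactant end of the path; how far a bond has come means the share made of its change in Wiberg bond order between the path's two ends. 16.4 kcal/mol is the barrier, -0.5 kcal/mol the reaction energy. The saddle point in numbers: H8-C6 1.38 Å (bond order 0.44) and H8-C8 1.36 Å (bond order 0.46).

There the two forming and breaking bonds have come 49% of their way on the mean; in its class, 67 steps computed alike, the median is 49% and eight of ten lie between 46% and 51%: this step lies inside that span. Cut in two at their median reaction energy, -3.7 kcal/mol, these steps part so: the more downhill half has its saddle points at a median of 48%, the other half at 50%: in this class the bonds have come less far at the saddle points of the more downhill steps; this step is of the less downhill half. Its class beside two others computed alike, in the order of their median reaction energies; each gives that median and the median of how far the bonds have come at the saddle points: a 1,3-dipolar cycloaddition of an azomethine ylide to an alkene, 258 steps: -43.0 kcal/mol, 27%; a [2+2] cycloaddition of two ketenes to a 4-alkylidene beta-lactone (the diketene type), 251 steps: -30.8 kcal/mol, 33%; this step's class, 67 steps: -3.7 kcal/mol, 49%. A next step of this step's class has 3 points to allow for around the class's median: eight of ten or more of its steps keep within that; less far the more downhill that next step is. With the geometries unchanged, a better level, ωB97M-V/def2-TZVP, gives this step a barrier of 24.2 kcal/mol. At ωB97M-V/def2-TZVP the median reaction energy for the 1,3-dipolar cycloaddition of an azomethine ylide to an alkene would be about -52 kcal/mol in place of -43.0 kcal/mol.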